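Question: which bonds does the step `C[c:9]1[n:2][n:4][cH:5][n:11][n:8]1.OC[C:6]#[CH:7]>>C[C@@:9]12[N:2]=[N:4][C@@H:5]([N:11]=[N:8]1)[CH:7]=[C:6]2CO` make and lose, and what reaction energy belongs to it?

A methyl group sits on C9 of `C[c:9]1[n:2][n:4][cH:5][n:11][n:8]1` and a hydrogen on C5, the carbon opposite it across the ring. In `[CH:7]#[C:6]CO` a hydroxymethyl group sits on C6 and a hydrogen on C7, the end of the chain. The step drawn here, read from left to right, is a Diels-Alder reaction of an azine with an alkyne.

The azine is a ring of six atoms, four of them nitrogen and two of them carbon. The alkyne is propargyl alcohol, a chain of three carbons with the triple bond at one end. Two bonds form, both between carbons: C9-C6 joins the carbon bearing the methyl group to the carbon bearing the hydroxymethyl group, and C5-C7 joins the two carbons that each bear a hydrogen. No bond is gone: every pair of atoms bonded on the left is bonded on the right. C9-N2, C9-N8, N4-C5 and N11-C5 each drop to a single bond. N2-N4 and N8-N11 each rise to a double bond. C6-C7, a triple bond in the alkyne, is a double bond in the product. That product, `C[C@:9]12[N:2]=[N:4][C@H:5]([CH:7]=[C:6]1CO)[N:11]=[N:8]2`, is one bicyclic molecule with C9 and C5 as its bridgeheads and three bridges of two atoms each: N2 and N4, N8 and N11, C6 and C7.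

Both reaction energies are differences between the separate, relaxed molecules of the two sides, product side less reactant side; in this class two molecules become one; the level is B3LYP-D3(BJ)/def2-SVP in the gas phase, for geometries and harmonic frequencies too. A correction of +4.0 kcal/mol leads from this step's reaction energy of -42.9 kcal/mol in electronic energy to -38.9 kcal/mol with zero-point energy. Every vibration keeps some energy even at absolute zero, its zero-point energy, and the correction is the change of that energy; one molecule made from two has more vibrations than the two had together. Whatever the class, over 30,156 computed steps in which two molecules become one, the largest with 28 non-hydrogen atoms, the correction has a median of +4.5 kcal/mol, and four in five lie between +3.4 kcal/mol and +5.6 kcal/mol; without a class to go by, the rule by the count of molecules gives the estimate: the electronic reaction energy plus 4.5 kcal/mol, with a margin of 1.1 kcal/mol. That count is mostly of cycloadditions, though, and a whole class of any kind can lie outside its margin. The 182 steps counted for this class have their median correction at +3.5 kcal/mol, and four in five of the corrections lie between +3.0 kcal/mol and +3.9 kcal/mol; the step told here stands over that range. The class's own rule puts the reaction energy with zero-point energy of a further step of the class at its electronic reaction energy plus 3.5 kcal/mol, margin 0.5 kcal/mol, and at least four in five of the counted corrections lie that near the median; neither margin says how accurate a reaction energy is at this level: each measures the spread of the correction. On this step the rule by the count of molecules gives -38.4 kcal/mol against -38.9 kcal/mol computed: 0.5 kcal/mol apart, inside the count's margin of 1.1 kcal/mol. With the class known, -42.9 kcal/mol plus 3.5 kcal/mol comes to -39.4 kcal/mol, which leaves 0.5 kcal/mol to the computed -38.9 kcal/mol, inside the class's margin of 0.5 kcal/mol; here the two rules come equally near; a step beyond the end of the class's range that lies nearer the median can still lie inside the class's margin, which is that range's longer side.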